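Look at the reactant `c1ccc([C:9]([O:7][CH2:2][CH:3]=[CH2:6])=[CH2:5])cc1` and ask what sits on the reacting atoms. C9 carries a phenyl ring, the methylene C5 and the oxygen O7. O7 is joined to the methylene C2, and C2 to the vinyl pair C3 and C6. Count along the chain and you find six atoms, with C5 and C6 at its ends. To reach the product `c1ccc([C:9](=[O:7])[CH2:5][CH2:6][CH:3]=[CH2:2])cc1`, C5-C6 forms and O7-C2 breaks. C9-O7 rises to a double bond, C2-C3 rises to a double bond, C5-C9 drops to a single bond and C3-C6 drops to a single bond. The six reacting atoms form a ring at the transition state, and its shape is a chair.

What would you guess from the drawing alone? The forecaster reasoned that the phenyl group on C9 would stabilise the starting enol ether and that part of this would be lost at the saddle point. It expected the net effect on the barrier to be small, so the barrier should be an ordinary one for a shift of this type. The forecaster argued that trading a carbon-oxygen single bond and a carbon-carbon pi bond for a carbon-carbon single bond and a carbonyl pi bond should release energy, and that the conjugated aryl ketone should add to it.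

You need a convention for the energies: barriers are counted from the reactant at its lowest located minimum; unless something else is named they are given in electronic energy, in the gas phase, at ωB97M-V/def2-TZVP//B3LYP-D3(BJ)/def2-SVP. The calculation gives a barrier of 29.6 kcal/mol in electronic energy above the reactant at its lowest located minimum at ωB97M-V/def2-TZVP//B3LYP-D3(BJ)/def2-SVP in the gas phase. On the barrier, the blind forecast of 28.0 kcal/mol for the barrier in electronic energy above the reactant at its lowest located minimum at ωB97M-V/def2-TZVP//B3LYP-D3(BJ)/def2-SVP in the gas phase came out 1.6 kcal/mol too low, which counts as a hit. On the reaction energy, the blind forecast of -21.0 kcal/mol for the reaction energy in electronic energy between the separate, relaxed molecules of the two sides at ωB97M-V/def2-TZVP//B3LYP-D3(BJ)/def2-SVP in the gas phase came out 0.1 kcal/mol too low, which counts as a hit.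

Which other numbers belong to this same saddle point? Take the kind of energy in turn. Going from electronic energy to electronic energy with zero-point energy moves the barrier, counted from the reactant at its lowest located minimum, by 0.9 kcal/mol, which counts as about the same. Going from electronic energy to enthalpy lowers the barrier, counted from the reactant at its lowest located minimum, by 1.4 kcal/mol. For the harmonic free energy the calculation gives a barrier of 29.7 kcal/mol in free energy (harmonic, 1 atm) above the reactant at its lowest located minimum at ωB97M-V/def2-TZVP//B3LYP-D3(BJ)/def2-SVP in the gas phase. What is the treatment of low modes after Grimme? Each vibration's entropy is placed between that of a harmonic oscillator and that of a free rotor, closer to the rotor the softer the vibration, while zero-point energy and enthalpy stay harmonic. With it the calculation gives a barrier of 29.5 kcal/mol in free energy (low modes after Grimme, 1 atm) above the reactant at its lowest located minimum at ωB97M-V/def2-TZVP//B3LYP-D3(BJ)/def2-SVP in the gas phase. With the other standard state, going from electronic energy to free energy (low modes after Grimme, 1 M) moves the barrier, counted from the reactant at its lowest located minimum, by 0.1 kcal/mol, which counts as about the same.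

Now keep the geometry and change the level: on this one geometry the barrier in electronic energy above the reactant at its lowest located minimum in the gas phase comes to 24.8 kcal/mol at B3LYP-D3(BJ)/def2-SVP, 27.0 kcal/mol at PBE0-D3(BJ)/def2-SVP, 31.0 kcal/mol at ωB97M-V/def2-SVP and 29.6 kcal/mol at ωB97M-V/def2-TZVP. Against the geometry's own level, going from B3LYP-D3(BJ)/def2-SVP to PBE0-D3(BJ)/def2-SVP//B3LYP-D3(BJ)/def2-SVP, in electronic energy in the gas phase, raises the barrier by 2.3 kcal/mol. Likewise, going from B3LYP-D3(BJ)/def2-SVP to ωB97M-V/def2-SVP//B3LYP-D3(BJ)/def2-SVP, in electronic energy in the gas phase, raises the barrier by 6.3 kcal/mol. And the medium? Going from the gas phase to a conductor-like polarizable continuum model of toluene at B3LYP-D3(BJ)/def2-SVP, in electronic energy, moves the barrier by 0.5 kcal/mol, which counts as about the same. Going from the gas phase to a conductor-like polarizable continuum model of acetonitrile at B3LYP-D3(BJ)/def2-SVP, in electronic energy, moves the barrier by 0.9 kcal/mol, which counts as about the same.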